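What has to be made, and what given up? Between `F/[CH:1]=[CH:8]/[CH:3]=[CH2:2]` and `CNC(=O)[CH:4]=[CH2:6]` two bonds are new: C2-C6 forms and C1-C4 forms. In the drawn structures C2-C3 drops to a single bond, C8-C1 drops to a single bond and C6-C4 drops to a single bond, while C3-C8 rises to a double bond. The product is `CNC(=O)[C@H:4]1[C@@H:1](F)[CH:8]=[CH:3][CH2:2][CH2:6]1`, a carbocycle in which the fluorine on C1 and the amide group on C4 stand on neighbouring carbons.

What is known of the saddle point? Its reacting atoms form a ring of six atoms; the diene part is s-cis and the approach is endo. The saddle point and the minima on both sides of it were optimised at B3LYP-D3(BJ)/def2-SVP in the gas phase; each further level is a single point on those structures.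

A sceptic then asks what a barrier for this step is worth when it comes with one level's name attached. How many kilocalories lie between that level and another? Before any energy can be quoted, its convention has to be fixed: the level is B3LYP-D3(BJ)/def2-SVP in the gas phase and the energies are given in electronic energy, unless something else is named; a barrier is counted from the separated molecules.

Take the change of functional with the basis set kept. Here, in electronic energy in the gas phase, the change from B3LYP-D3(BJ)/def2-SVP to PBE0-D3(BJ)/def2-SVP//B3LYP-D3(BJ)/def2-SVP lowers the barrier, counted from the separated molecules, by 1.5 kcal/mol.

Next, that second functional with the other basis set. For this pair of levels, in electronic energy in the gas phase, the change from B3LYP-D3(BJ)/def2-SVP to PBE0-D3(BJ)/def2-TZVP//B3LYP-D3(BJ)/def2-SVP raises the barrier, counted from the separated molecules, by 2.0 kcal/mol.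

With the shifts in hand, which heights do they connect? In the calculation, the barrier in electronic energy above the separated molecules in the gas phase, always with the saddle point and the minima on both sides as optimised at B3LYP-D3(BJ)/def2-SVP, comes to 9.4 kcal/mol at B3LYP-D3(BJ)/def2-SVP, 7.9 kcal/mol at PBE0-D3(BJ)/def2-SVP and 11.4 kcal/mol at PBE0-D3(BJ)/def2-TZVP.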